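`CO[C:2]1=[N:4][C@H:3](C2CCCC2)[CH2:8]1`

A: Four bonds have to change: C8-C3, C8-C2, N4-C3 and C2-N4, in the reaction `CO[C:2]1=[N:4][C@H:3](C2CCCC2)[CH2:8]1>>CO[C:2](/[N:4]=[CH:3]/C1CCCC1)=[CH2:8]`.

B: Read them off the drawing for me. Which atoms carry what?

A: The reactant `CO[C:2]1=[N:4][C@H:3](C2CCCC2)[CH2:8]1` holds a four-membered ring with one nitrogen and three carbons. C2 bears the methoxy group and is doubly bonded to N4. C3 bears the cyclopentyl group and one hydrogen, and it is the stereocentre. C8 is the ring methylene, bonded to C2 and C3.

B: And what breaks, and what changes order?

A: C8-C3 breaks, and it is the only bond that does. C8-C2 rises to a double bond. N4-C3 rises to a double bond. C2-N4 drops to a single bond. No new connection between atoms appears.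

B: So the ring is gone. What stands on the right?

A: An open chain, `[CH2:8]=[C:2](/[N:4]=[CH:3]/C1CCCC1)OC`. C8 is now a methylene end on C2, C2 still holds the methoxy group, and N4 links C2 to C3, which keeps the cyclopentyl group and is no longer a stereocentre. As drawn, from left to right, this step is a four-electron ring opening of a 1-azetine.

B: Then the open questions. How many stages does the path have, where on it does the transition state lie, and how high is it? And how does the right side stand against the left?

A: Let me fix the terms. Energies first: unless something else is named, an energy here is an electronic energy at B3LYP-D3(BJ)/def2-SVP in the gas phase, and a barrier is counted from the minimum at the reactant end of the path. Also, by bond order is meant the Wiberg bond order in the IAO basis.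

B: Start with C8-C3, the bond that breaks. Where does it stand on the climb?

A: 24% into the stretch of the path in which the bonds change, the electronic energy at B3LYP-D3(BJ)/def2-SVP in the gas phase stands at 27.6 kcal/mol above the minimum at the reactant end of the path; C8-C3 is 1.99 Å long (bond order 0.78).

B: Does the path split into stages, then?

A: The path has a single stage, and the transition state comes at 43% of the stretch of the path in which the bonds change.

B: And measured by the bond changes themselves, where does that saddle point sit?

A: Judged by how far the bond changes have come, the transition state is central.

B: How high does it stand?

A: The calculation finds a 33.2 kcal/mol barrier in electronic energy above the minimum at the reactant end of the path at B3LYP-D3(BJ)/def2-SVP in the gas phase. Beside it stands a 37.1 kcal/mol barrier in electronic energy above the minimum at the reactant end of the path at ωB97M-V/def2-TZVP//B3LYP-D3(BJ)/def2-SVP in the gas phase.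

B: At which point of the path is C8-C3 midway through its change?

A: C8-C3 is half changed at 44% of the stretch of the path in which the bonds change.

B: Then look at that bond on the other side of the transition state. What does the molecule show there, and where does that point stand against the right-hand minimum?

A: There, 49% into the stretch of the path in which the bonds change, the electronic energy at B3LYP-D3(BJ)/def2-SVP in the gas phase stands at 32.4 kcal/mol above the minimum at the reactant end of the path; C8-C3 is 2.24 Å long (bond order 0.44). The point at 49% of that stretch is not the path's end: its energy stands 30.2 kcal/mol above the minimum at the product end of the path. The step carries a reaction energy of 2.2 kcal/mol in electronic energy between the minima at the two ends of the path at B3LYP-D3(BJ)/def2-SVP in the gas phase.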